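The ring of `CC[C:2]1=[CH:1][CH:6]=[CH:9][C@@H:8]1[SiH:5](C)C` has five carbon atoms. C8 is its one saturated ring atom, and it carries a hydrogen and the dimethylsilyl group, whose silicon is Si5. The two ring neighbours of C8 are C9 and C2. C9 carries a hydrogen, whereas C2 carries the ethyl group, which places the silyl and ethyl groups on adjacent ring atoms as drawn. Two ring double bonds are present, C2 to C1 and C6 to C9, and C1 and C6 are linked by a single bond. Si5 has a choice of two neighbouring carbons to move to, and each move gives a different isomer.

On path 1 the silyl group passes to C9: `CC[C:2]1=[CH:1][CH:6]=[CH:9][C@@H:8]1[SiH:5](C)C>>CC[C:2]1=[CH:8][C@@H:9]([SiH:5](C)C)[CH:6]=[CH:1]1`. Si5-C9 forms and Si5-C8 breaks. C8-C2 rises to a double bond, C6-C1 rises to a double bond, C9-C6 drops to a single bond and C1-C2 drops to a single bond. In the product, C9 carries the silyl group and a hydrogen, and C8 stands between the silyl-bearing and the ethyl-bearing carbons.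

On path 2 the silyl group passes to C2: `CC[C:2]1=[CH:1][CH:6]=[CH:9][C@@H:8]1[SiH:5](C)C>>CC[C@@:2]1([SiH:5](C)C)[CH:1]=[CH:6][CH:9]=[CH:8]1`. Si5-C2 forms and Si5-C8 breaks. C8-C9 rises to a double bond, C1-C6 rises to a double bond, C2-C1 drops to a single bond and C6-C9 drops to a single bond. The product `CC[C:2]1([SiH:5](C)C)[CH:1]=[CH:6][CH:9]=[CH:8]1` has the ethyl and silyl groups on one ring carbon, C2.

The bond that breaks is thus common to the fork, and the bond that forms is what separates the two paths. What are the two distances to Si5 at each transition state? How high is each barrier? Does either path have the lower one?

Bond orders are Wiberg bond orders in the IAO basis and charges are IAO charges, at B3LYP-D3(BJ)/def2-SVP. Along the move toward C9, the calculation finds Si5-C9 at 2.16 Å and Si5-C8 at 2.19 Å at the transition state of path 1. Along the move toward C2, the optimised saddle point has Si5-C2 at 2.20 Å and Si5-C8 at 2.17 Å at the transition state of path 2. For this second move, Si5-C8 and Si5-C2 are about equally far along at the transition state of path 2.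

Next come the heights of these two saddle points. What follows is electronic energy at ωB97M-V/def2-TZVP on geometries from B3LYP-D3(BJ)/def2-SVP in the gas phase wherever nothing else is named, with each barrier counted from the reactant at its lowest located minimum. The barrier in electronic energy above the reactant at its lowest located minimum at ωB97M-V/def2-TZVP//B3LYP-D3(BJ)/def2-SVP in the gas phase on path 1, 14.2 kcal/mol, and that on path 2, 14.0 kcal/mol, are about the same. Set side by side, the barrier in electronic energy above the reactant at its lowest located minimum at ωB97M-V/def2-TZVP//B3LYP-D3(BJ)/def2-SVP in the gas phase of path 2 and that of path 1 lie 0.2 kcal/mol apart, which counts as about the same. As for a verdict, path 2 and path 1 lie too close to name a winner.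

What sets the two saddle points apart? On their position along the path, the transition state is central in both paths. For the atoms that the two paths share, the two paths are about the same in the Si5-C8 distance, the charge on Si5 and the charge on C8, all at the transition state. The receiving atoms carry different substituents, a hydrogen on C9 and the ethyl group on C2, and their charges come next. The calculation places C9 with a charge of -0.26 e at the transition state of path 1, and beside it C2 with a charge of -0.08 e at the transition state of path 2.

The two products are different isomers, and their energies relative to `CCC1=CC=C[C@@H]1[SiH](C)C` form a further question. The reaction energy in electronic energy between the separate, relaxed molecules of the two sides at ωB97M-V/def2-TZVP//B3LYP-D3(BJ)/def2-SVP in the gas phase on path 1, 0.3 kcal/mol, is lower than that on path 2, 3.1 kcal/mol. The same two saddle points also have a second pair of barriers. The barrier in electronic energy above the reactant at its lowest located minimum at B3LYP-D3(BJ)/def2-SVP in the gas phase on path 1, 15.4 kcal/mol, and that on path 2, 15.5 kcal/mol, are about the same.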